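Question: what does the step `N#CCC/[C:8]([CH2:9]CC#N)=[O+:6]/[O-:2]>>N#CCC/[C:8](=[CH:9]/CC#N)[O:6][OH:2]` do to its atoms, and where does its barrier stand among the steps of its class? C8 of the reactant is double-bonded to O6 and bears two alkyl chains, each ending in a cyano group. One chain joins C8 through C9, a methylene carbon that carries H9, a further hydrogen and a cyanomethyl group; the other chain is a cyanoethyl group. O6 bears a formal positive charge and is joined to O2, the end oxygen, which bears a formal negative charge. As drawn, from left to right, this step is a 1,4-shift of a hydrogen from the syn alkyl group of a carbonyl oxide to its end oxygen. The H9-C9 bond breaks and the H9-O2 bond forms, which places a hydroperoxy group on C8. C9-C8 rises to a double bond, and C9 now bears one hydrogen beside the cyanomethyl group. C8-O6 drops to a single bond, and the formal charges on O6 and O2 are gone in the product. Barriers from the reactant at its lowest located minimum, in electronic energy, in the gas phase, on geometries optimised at B3LYP-D3(BJ)/def2-SVP. This step's barrier reads 19.4 kcal/mol at M06-2X/def2-TZVP and 18.4 kcal/mol at ωB97M-V/def2-TZVP, a move by -1.0 kcal/mol. Its class, 52 steps computed alike, has a median of -1.0 kcal/mol for that change, with eight of ten from -1.2 kcal/mol to -0.7 kcal/mol: this step lies inside that span. The barrier at ωB97M-V/def2-TZVP of a next step computed alike is estimated by its barrier at M06-2X/def2-TZVP with the class's median added, give or take 0.3 kcal/mol: of the steps counted, eight of ten or more bear that out. With nothing added this step's barriers at M06-2X/def2-TZVP and at ωB97M-V/def2-TZVP lie 1.0 kcal/mol apart; once the median is added the distance is 0.0 kcal/mol (the sum: 18.4 kcal/mol): within the allowance. The 52 steps counted include this step.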